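How high is the barrier to turning the amide group on this thiazole? The drawing is `c1cccc[c:5]1[CH2:2][N:3]([CH2:8]c1ccccc1)[C:4](=[O:1])[c:6]1sc(n[c:7]1C)N`, and the moving part is C4-N3. The step is a rotation around the carbon-nitrogen bond of a tertiary amide. The carbonyl carbon C4 is bonded to O1, to ring atom C6 and to N3, and N3 carries a benzyl group through C2 and another through C8. C6 and C7 belong to a five-membered thiazole ring; C7 bears a methyl group, and an amino group sits on the ring carbon between the ring nitrogen and the ring sulfur. Coordinates and energies come from OrbMol v2, a neural network potential.

The forecaster took C4-N3 for a partial double bond, held flat by donation from the lone pair of N3 into the carbonyl, and reasoned that a quarter turn broke this donation, leaving a barrier equal to the lost amide resonance minus whatever weakened the ground state. It judged that the electron-rich thiazole, pushed by its amino group, competed with N3 for the carbonyl, although the methyl group on C7 turned the ring partly out of the amide plane and blunted this. The benzyl groups seemed to crowd the planar form, clashing with each other and with the ring on C4, and rotation was thought to relieve that strain. The forecaster also lowered its figure for the gas phase, where nothing stabilised the polar planar form. It pictured the benzyl groups folding away at the saddle point while N3 turned pyramidal and the axis became a single bond. With the same substituent at both ends, it placed them level in energy, apart from conformation.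

The measure is gas-phase electronic energy, from the starting form, if nothing else is said. The computation gives a barrier of 11.2 kcal/mol in electronic energy and a barrier of 11.1 kcal/mol in free energy at 298 K, low modes treated after Grimme. A single initial conformer underlies the barrier. On the barrier in electronic energy the forecaster said 14.0 kcal/mol, which is 2.8 kcal/mol too high. The end lies at 0.7 kcal/mol in electronic energy against the start, which counts as level, and the free energy of the step at 298 K comes to 0.4 kcal/mol. The side of O1 is held by C8 at the start and by C2 at the end. C8 and C2 are alike in the drawing, so any gap between the ends comes from the shape of the rest. The torsion O1-C4-N3-C2 moves from about 155° through 65° at the saddle point to about 5°. The dihedral angle O1-C4-N3-C8 runs from about -5° at the start to -67° at the saddle point and to about -150° at the end. At the start C4-N3 is 1.37 Å, at the saddle point 1.44 Å, at the end 1.37 Å. The guess of 1.45 Å for the axis at the saddle point ended up 0.01 Å too long. The sum of the three bond angles at N3 is 357° at the start, about 340° at the saddle point and 355° at the end. Just one of the two paths over the top was computed. The group joined through C6-C4 turns as well: at the start the departure from flat about C6-C4 is about 40°, at the transition state about 0°, at the end about 45°. At the start C4-C6 is 1.48 Å, at the transition state 1.45 Å, at the end 1.49 Å. N3-C2 turns as well on the way: the torsion C4-N3-C2-C5 runs from about 130° through 166° at the saddle to about 145°. At the transition state C8 and C2 straddle the carbonyl plane and lean toward O1. The potential stands in for ωB97M-V with def2-TZVPD.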